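Notes to self on what "the barrier" means, worked on one case.

Bonds to make and break in `CC[B:8](CC)[CH2:2]/[CH:5]=[CH:4]/Cl>>CC[B:8](CC)[C@H:4](Cl)[CH:5]=[CH2:2]`: B8-C4 forms, B8-C2 breaks. Along the three-carbon chain, C2-C5 rises to a double bond and C5-C4 drops to a single bond. Reading the two ends: in the reactant, boron carries its two ethyl groups and sits on the methylene carbon C2, while chlorine sits on the alkene carbon C4. In the product, boron and chlorine share C4, which is drawn as a stereocentre, and C2 has become the terminal carbon of a vinyl group. Boron keeps both ethyl groups, and chlorine stays on C4 throughout.

The step drawn here, read from left to right, is a 1,3-borotropic shift of an allylboron compound.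

Open questions for this step. How high is the saddle point between the two ends? Is that height one number, or several, once the way of working out the energy is varied on the same structures? And how do the two ends compare?

Convention for these notes: unless something else is named, an energy here is an electronic energy at ωB97M-V/def2-TZVP on geometries from B3LYP-D3(BJ)/def2-SVP in the gas phase, and a barrier is counted from the reactant at its lowest located minimum.

In the calculation, the passage of boron from C2 to C4 has a barrier in electronic energy above the reactant at its lowest located minimum at ωB97M-V/def2-TZVP//B3LYP-D3(BJ)/def2-SVP in the gas phase that comes to 13.2 kcal/mol.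

Now hold the structures fixed and vary only the level. With the saddle point and the minima on both sides kept as optimised at B3LYP-D3(BJ)/def2-SVP, the barrier in electronic energy above the reactant at its lowest located minimum in the gas phase comes to 15.1 kcal/mol at B3LYP-D3(BJ)/def2-SVP, 17.2 kcal/mol at B3LYP-D3(BJ)/def2-TZVP, 10.2 kcal/mol at PBE0-D3(BJ)/def2-SVP, 13.2 kcal/mol at ωB97X-D/def2-SVP and 13.2 kcal/mol at ωB97M-V/def2-TZVP.

Each of those can also be read against the level that produced the geometries. Keeping the functional and changing the basis set, in electronic energy in the gas phase, the change from B3LYP-D3(BJ)/def2-SVP to B3LYP-D3(BJ)/def2-TZVP//B3LYP-D3(BJ)/def2-SVP raises the barrier, counted from the reactant at its lowest located minimum, by 2.1 kcal/mol. Next, on the same basis set, in electronic energy in the gas phase, the change from B3LYP-D3(BJ)/def2-SVP to PBE0-D3(BJ)/def2-SVP//B3LYP-D3(BJ)/def2-SVP lowers the barrier, counted from the reactant at its lowest located minimum, by 4.9 kcal/mol. The remaining comparison on that basis set is this one: in electronic energy in the gas phase, the change from B3LYP-D3(BJ)/def2-SVP to ωB97X-D/def2-SVP//B3LYP-D3(BJ)/def2-SVP lowers the barrier, counted from the reactant at its lowest located minimum, by 1.9 kcal/mol.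

That leaves the far end of the path, the product with boron on C4.

The step has a reaction energy in electronic energy between the minima at the two ends of the path at B3LYP-D3(BJ)/def2-SVP in the gas phase that comes to 0.1 kcal/mol.

The path shows a reaction energy in electronic energy between the minima at the two ends of the path at ωB97M-V/def2-TZVP//B3LYP-D3(BJ)/def2-SVP in the gas phase that comes to 0.1 kcal/mol.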